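Notes to self on the closure of `[CH2:7]=[C:1](O)/[C:6](C)=[N:5]/C` to `C[C:6]1=[C:1](O)[CH2:7][N:5]1C`. The forecaster reasoned that this would be a four-electron electrocyclic closure of the chain N5, C6, C1, C7. It pictured the two ends turning toward each other until C7 and N5 could bond. The forecaster thought the energy cost would lie in twisting the conjugated chain and pyramidalizing the end atoms. It reasoned that the small unsaturated ring should be less comfortable than the open chain. The forecaster argued that the reverse opening would be the easy direction, so that the forward barrier should be the reverse barrier plus the cost of the reaction itself. The forecaster expected the two methyl groups and the hydroxyl group on C1 to change the picture only slightly.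

On the geometry, the forecaster held that a closure costing energy should have a transition state resembling the product, and it guessed a late one. It expected the C7-N5 contact there to be longer than a single bond but already inside the contact distance of unbonded atoms.

What the drawn structures say, for my own bookkeeping: `C/[N:5]=[C:6](\C)[C:1](O)=[CH2:7]>>C[N:5]1[CH2:7][C:1](O)=[C:6]1C`. N5 carries a methyl group and is doubly bonded to C6, which carries the other methyl group. C6 is joined to C1, which bears the hydroxyl group and the terminal methylene C7. The C7-N5 bond forms, so a ring of four atoms closes. C1-C7 drops to a single bond, C1-C6 rises to a double bond, and C6-N5 drops to a single bond.

Now the calculation, geometry to begin with. The path has a single stage, and the saddle point has a single imaginary frequency of 600i cm-1. It shows C7-N5 measuring 2.03 Å at the transition state, against C7-N5 measuring 1.50 Å at the product end of the path.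

How far along are the bonds? A convention to fix: by bond order is meant the Wiberg bond order in the IAO basis, by charge the IAO charge, at B3LYP-D3(BJ)/def2-SVP. The calculation gives C7-N5 with a bond order of 0.61 at the transition state, and C7-N5 stands at 59% of its change in bond order. Around the rest of the ring it gives C1-C7 with a bond order of 1.28, C1-C6 with a bond order of 1.44 and C6-N5 with a bond order of 1.34. For the two ends, the calculation gives a charge of -0.37 e on C7 at the reactant end of the path and a charge of -0.28 e on N5. At the saddle point it gives a charge of -0.21 e on C7 at the transition state and a charge of -0.24 e on N5.

Then the energies, and the convention for them: unless something else is named, an energy here is an electronic energy at ωB97M-V/def2-TZVP on geometries from B3LYP-D3(BJ)/def2-SVP in the gas phase, and a barrier is counted from the minimum at the reactant end of the path. The calculation gives a barrier of 51.1 kcal/mol in electronic energy above the minimum at the reactant end of the path at ωB97M-V/def2-TZVP//B3LYP-D3(BJ)/def2-SVP in the gas phase. For the closure as a whole it gives a reaction energy of 18.1 kcal/mol in electronic energy between the minima at the two ends of the path at ωB97M-V/def2-TZVP//B3LYP-D3(BJ)/def2-SVP in the gas phase.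

Item by item against the forecast. On the height of the climb: the blind forecast of 40.0 kcal/mol for the barrier in electronic energy above the minimum at the reactant end of the path at ωB97M-V/def2-TZVP//B3LYP-D3(BJ)/def2-SVP in the gas phase came out 11.1 kcal/mol too low. On the new bond: the blind forecast of 2.05 Å for C7-N5 at the transition state came out 0.02 Å too long, which counts as a hit. On where the saddle point sits along the path: the blind forecast that the transition state would be late does not hold: this is a central transition state.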